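Start with what you can read off the drawing, the groups on and next to the reacting atoms: `c1ccc([N+:8](=[CH2:6])[O-:1])cc1.C[C:3]1=[CH:2]C1>>C[C@:3]12C[C@H:2]1[O:1][N:8](c1ccccc1)[CH2:6]2`. As drawn, from left to right, this step is a 1,3-dipolar cycloaddition of a nitrone to an alkene. The ring that holds the reacting double bond sits under the dipole's middle atom, and the group on that ring's reacting carbon points away from that atom. What does each molecule bring? The nitrone is a three-atom chain of O1, N8 and C6. O1 carries the negative charge, N8 carries the positive charge and a phenyl ring, and C6 is a methylene end, doubly bonded to N8. Its partner is a three-membered carbon ring holding the double bond C3-C2. C3 bears a methyl group, C2 bears one hydrogen, and the third ring atom, a methylene carbon, is bonded to both. Which bonds change? Two bonds form: C6-C3 closes between the methylene end and the methyl-bearing carbon, and O1-C2 closes between oxygen and the hydrogen-bearing carbon. C6-N8 drops to a single bond, and C3-C2 drops to a single bond. What do you have in the product? N8 and O1 are formally neutral, and a five-membered ring runs through O1, N8, C6, C3 and C2, sharing C3-C2 with the three-membered ring. A barrier is counted from the separated molecules; all barriers rest on electronic energies from B3LYP-D3(BJ)/def2-SVP; the geometries are those optimised in the gas phase, and a solvent model enters by single-point energies on them. For this step the calculation gives a barrier of 2.3 kcal/mol in a conductor-like polarizable continuum model of acetonitrile and of 2.4 kcal/mol in the SMD (solvation model based on density) continuum model of acetonitrile, and the shift is +0.1 kcal/mol. Looking at all 513 counted steps of this class, eight of ten shifts lie from -1.0 kcal/mol to -0.1 kcal/mol, around a median of -0.6 kcal/mol; this step, itself not counted, lies above that span. Turning to a further step of this class, the class's rule gives that step's barrier in the SMD model of acetonitrile as the one in the conductor-like model of acetonitrile less 0.6 kcal/mol, plus or minus 0.5 kcal/mol, the farthest that the span runs from its median; the margin is as wide as the shift scatters in the class and says nothing of a model's accuracy; the margin of this class is larger than half of its median shift (0.5 kcal/mol against 0.6 kcal/mol): in eight of ten counted steps the barrier shifts the same way, by -1.0 kcal/mol at one end and -0.1 kcal/mol at the other. Worked through for this step, 2.3 kcal/mol less 0.6 kcal/mol equals 1.7 kcal/mol, while the SMD model of acetonitrile gives 2.4 kcal/mol, a distance of 0.7 kcal/mol, outside the margin; with nothing taken off the gap would be 0.1 kcal/mol: on this step the rule does worse than leaving the barrier as it is.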